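A: The forecaster had the drawn structures and the list of bonds that change, and it had no number from the calculation. This is the step in front of it: `s1c2ccccc2c(/[CH:6]=[N:5]\c2ccc(cc2)F)c1-c1c(cccc1)Cl.C/[CH:9]=[CH:4]\[N:1]1[C@H]([C:7]([OH:2])=O)CCC1>>c1cccc2sc(-c3ccccc3Cl)c(c12)[C@H:6]([C@H:9](/[CH:4]=[N+:1]1\CCC[C@H]1[C:7]([O-:2])=O)C)[NH:5]c1ccc(F)cc1`

B: What is drawn there?

A: In kind, the step is an addition of a proline enamine to an imine.

A: C6 and N5 form the double bond of the substrate. C6 carries the benzothiophene ring system, and N5 carries the fluorophenyl group. In the propanal proline enamine, C4 and C9 form the double bond and C9 carries a methyl group. N1 belongs to the proline ring, and the acid group on that ring holds H2 on O2. In the drawn product, C6-C9 and N5-H2 are new bonds and H2-O2 is lost. C4-C9 turns into a single bond, N5-C6 becomes a single bond, and N1-C4 becomes a double bond. N1 bears a positive charge and O2 a negative one.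

B: What did the forecaster reason from that, for the barrier?

A: The forecaster pictured C9 attacking C6 while the acid delivered H2 to N5 in one cyclic event. It reasoned that the benzothiophene and fluorophenyl groups left the imine a moderate electrophile without acid activation. It concluded that protonation had to progress for C6 to react. It expected the charge separation to cost energy, since only the close contact of the two charged ends would stabilise it. It expected the strong enamine donor and the simultaneous acid catalysis to keep that cost in check.

B: And for the proton?

A: The forecaster thought N5 the stronger base (probably mistakenly, since an N-aryl imine starts out less basic than a carboxylate), and it reasoned that N5 would become more basic as C6 came under attack. It expected a substantial but incomplete transfer of H2, since a complete ion pair should be disfavored. It pictured H2 near the centre between O2 and N5, with H2-O2 clearly stretched.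

B: Then the calculation. How high is the step?

A: Energies are gas-phase electronic energy, counted from the complex of both partners, unless noted. The origin of both energies and geometries is OrbMol v2, which is a neural network potential. The step has a barrier that comes to 19.3 kcal/mol. The blind guess of 12.0 kcal/mol for the barrier turned out 7.3 kcal/mol too low. A single starting conformer lies behind the barrier.

B: And between the two sides?

A: The calculation shows a 2.3 kcal/mol reaction energy between the path's two minima.

B: What does C6-C9 look like at the transition state?

A: The bond orders are of Wiberg's kind, from GFN2-xTB. The saddle point shows C6-C9 at 2.15 Å in the transition structure, with C6-C9 with a bond order of 0.37. Around it stand C4-C9 with a bond order of 1.36, N1-C4 with a bond order of 1.42 and N5-C6 with a bond order of 1.33. The acid group shows O2-C7 with a bond order of 1.45. The product has C6-C9 at 1.56 Å in the path's last minimum.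

B: Now the oxygen side of the proton.

A: The reactant has an H2-O2 length of 0.99 Å at the path's start. The saddle point shows H2-O2 with a bond order of 0.08 in the transition structure, with H2-O2 of length 1.72 Å at the transition state. The guess of 1.20 Å for H2-O2 lay 0.52 Å too short.

B: And the nitrogen side?

A: The product has N5-H2 of length 1.02 Å at the end of the path. The saddle point shows N5-H2 with a bond order of 0.82 at the transition state, with an N5-H2 separation of 1.04 Å at the saddle point. The forecast of 1.32 Å for N5-H2 lay 0.28 Å too long. The potential was built to copy ωB97M-V with def2-TZVPD. The energy of the saddle point was lowered by three tenths of a kcal/mol, to agree with DFT on similar steps.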